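On seeing `C[N:3](O)[C:4](=O)[C:2](C)(C)[C:9]#N` beside `C[C:2](C)=[C:4]=O` and `C[N:3](O)[C:9]#N`, the forecaster thought of a four-centre exchange among C2, C4, N3 and C9. The drawn structures say what must change. In the reactant the cyano carbon C9 is bonded to the quaternary carbon C2, and the nitrogen N3, which bears a methyl and a hydroxyl group, is bonded to the carbonyl carbon C4. In the products C9 is bonded to N3, and C2 and C4 share a double bond in a fragment of their own. Hence N3-C9 forms, C2-C9 breaks, N3-C4 breaks, and C2-C4 rises to a double bond.

The forecaster reasoned that a ring of this size would be an awkward place to exchange sigma bonds, and that the orbital arrangement would be unfavourable for it. It thought that some features should soften the cost. The forecaster argued that the empty pi orbitals of the cyano carbon could accept the lone pair of the nitrogen. The forecaster reasoned that the hydroxyl group on nitrogen would raise that lone pair in energy, and that the two methyl groups would stabilise the new double bond. Even so, the forecaster expected a very high barrier for a four-centre elimination with a migrating carbon group. The forecaster judged that the products would be costly to make, and it concluded that the transition state should look like them. The cyano group was expected to bridge C2 and N3 and to be detached from C2 beyond a midpoint. The new bond to nitrogen was expected to be long but clearly bonding. The forecaster concluded that the transition state would be late.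

The RGD1 data set gives the saddle point and the energies: electronic energies at B3LYP-D3/TZVP in the gas phase, each side as the set optimised it, each molecule on its own. Ours, on the set's geometries, are the bond orders (Wiberg, IAO basis) and the IAO charges, at B3LYP-D3(BJ)/def2-SVP. The set assigned the saddle point to this reaction with a trained classifier, and it reports no path followed from it at a DFT level.

At the saddle point the reacting atoms form a ring of four atoms. The new bond comes up for inspection at once, and the optimised structure has N3-C9 measuring 1.51 Å at the transition state, with a bond order of 0.83 for N3-C9. The forecast of 1.75 Å for N3-C9 is 0.24 Å longer than the calculated value. The bond that ties the cyano group to the quaternary carbon is next, and the computed geometry shows C2-C9 measuring 1.66 Å, with a bond order of 0.70 for C2-C9. On this distance, the forecast of 2.10 Å for C2-C9 is 0.44 Å longer than the calculated value. The third side of the ring is the amide bond, for which the calculation finds N3-C4 measuring 2.16 Å; the bond order of C2-C9 at the transition state, 0.70, is larger than that of N3-C4, 0.29. The fourth side carries a bond order of 1.14 for C2-C4 at the transition state.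

How far has each bond come? For the two bonds of the cyano carbon, N3-C9 stands at 69% of its change in bond order, and C2-C9 stands at 31% of its change in bond order. For the amide bond, N3-C4 stands at 75% of its change in bond order. The three forming and breaking bonds have made 58% of their change in bond order on average, and the spread among them is expressed as a synchronicity of 0.76 at the transition state. As to the position of the saddle point, the blind forecast that the transition state would be late does not hold: this is a central transition state.

The energies remain. The two products lie at a reaction energy of 45.7 kcal/mol. The way back has a reverse barrier above the separate products that comes to 36.8 kcal/mol. In the forward direction the saddle point stands at a barrier of 82.5 kcal/mol above the reactant. The blind forecast of 85.0 kcal/mol for the barrier lies 2.5 kcal/mol over the calculated value.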